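Which groups sit on the reacting atoms, and what has to be known before anything is said about them? The step as drawn is `[CH:3]#[N+:9][NH-:7].CC(=O)c1ccc(C[C:1]#[CH:6])cc1>>CC(=O)c1ccc(C[c:1]2[nH:7][n:9][cH:3][cH:6]2)cc1`. C3 bears one hydrogen, N7 bears one hydrogen, and C6 is the terminal carbon of the triple bond with its own hydrogen. C1 bears a methylene group, and this methylene links it to a benzene ring. An acetyl group stands on that ring, opposite the methylene. As drawn, from left to right, this step is a 1,3-dipolar cycloaddition of a nitrile imine to an alkyne. The new bonds are C3-C6 and N7-C1, and they close a ring of five atoms with N9 in it.

The forecaster reasoned that the methylene would keep the benzene ring out of conjugation with the triple bond. It thought the acetyl group would do almost nothing at that distance. The forecaster argued that a dipole with only hydrogen at its ends should be small and reactive. The forecaster expected the bending of the two linear partners toward the ring to be the main part of the barrier. The forecaster reasoned that two pi bonds would give way to two sigma bonds. It reasoned that the new ring would bring a stabilisation of its own and that the reactive dipole would be used up entirely.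

How high, then, is the saddle point, and high in what sense? The setting, unless another is named: electronic energy, ωB97M-V/def2-TZVP//B3LYP-D3(BJ)/def2-SVP, the gas phase, with a barrier measured from the complex of the two partners. Counted that way, the calculation gives a 12.4 kcal/mol barrier in electronic energy above the complex of the two partners at ωB97M-V/def2-TZVP//B3LYP-D3(BJ)/def2-SVP in the gas phase. The blind forecast of 12.0 kcal/mol for the barrier in electronic energy above the complex of the two partners at ωB97M-V/def2-TZVP//B3LYP-D3(BJ)/def2-SVP in the gas phase proved 0.4 kcal/mol too low, which counts as a hit.

Does that figure stay put when the kind of energy changes? Zero-point energy is the first thing to ask about. With it included, the saddle point stands at a 12.9 kcal/mol barrier in electronic energy with zero-point energy above the complex of the two partners at ωB97M-V/def2-TZVP//B3LYP-D3(BJ)/def2-SVP in the gas phase. The enthalpy of activation is the heat that must be taken up at constant pressure to carry the complex to the saddle point. For this quantity the calculation arrives at an 11.7 kcal/mol barrier in enthalpy above the complex of the two partners at ωB97M-V/def2-TZVP//B3LYP-D3(BJ)/def2-SVP in the gas phase. What of free energy, harmonic in every mode? Here the climb stands at a 16.4 kcal/mol barrier in free energy (harmonic, 1 atm) above the complex of the two partners at ωB97M-V/def2-TZVP//B3LYP-D3(BJ)/def2-SVP in the gas phase. How much hangs on the low modes? Their treatment after Grimme yields a 14.8 kcal/mol barrier in free energy (low modes after Grimme, 1 atm) above the complex of the two partners at ωB97M-V/def2-TZVP//B3LYP-D3(BJ)/def2-SVP in the gas phase. And the standard state? Moved to the other standard state, the harmonic treatment yields a 16.4 kcal/mol barrier in free energy (harmonic, 1 M) above the complex of the two partners at ωB97M-V/def2-TZVP//B3LYP-D3(BJ)/def2-SVP in the gas phase, and the Grimme treatment yields a 14.8 kcal/mol barrier in free energy (low modes after Grimme, 1 M) above the complex of the two partners at ωB97M-V/def2-TZVP//B3LYP-D3(BJ)/def2-SVP in the gas phase.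

Is the height tied to one functional? Keep the geometries and replace the level. The barrier in electronic energy above the complex of the two partners in the gas phase, always with the saddle point and the minima on both sides as optimised at B3LYP-D3(BJ)/def2-SVP, comes to 10.8 kcal/mol at B3LYP-D3(BJ)/def2-SVP, 12.6 kcal/mol at M06-2X/6-311+G(d,p), 10.5 kcal/mol at PBE0-D3(BJ)/def2-TZVP, 13.1 kcal/mol at ωB97X-D/def2-SVP and 12.4 kcal/mol at ωB97M-V/def2-TZVP. Each shift against the geometry's own level can be asked for in turn. Set against B3LYP-D3(BJ)/def2-SVP, M06-2X/6-311+G(d,p)//B3LYP-D3(BJ)/def2-SVP raises the barrier, counted from the complex of the two partners, by 1.8 kcal/mol; both barriers are in electronic energy in the gas phase. Next, set against B3LYP-D3(BJ)/def2-SVP, PBE0-D3(BJ)/def2-TZVP//B3LYP-D3(BJ)/def2-SVP moves the barrier, counted from the complex of the two partners, by 0.3 kcal/mol: the two values count as about the same; both barriers are in electronic energy in the gas phase. Then, set against B3LYP-D3(BJ)/def2-SVP, ωB97X-D/def2-SVP//B3LYP-D3(BJ)/def2-SVP raises the barrier, counted from the complex of the two partners, by 2.3 kcal/mol; both barriers are in electronic energy in the gas phase.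

Where does the step lead? The path ends with a -107.3 kcal/mol reaction energy in electronic energy between the minima at the two ends of the path at ωB97M-V/def2-TZVP//B3LYP-D3(BJ)/def2-SVP in the gas phase. The geometry's own level gives a -104.6 kcal/mol reaction energy in electronic energy between the minima at the two ends of the path at B3LYP-D3(BJ)/def2-SVP in the gas phase. The blind forecast of -72.0 kcal/mol for the reaction energy in electronic energy between the minima at the two ends of the path at ωB97M-V/def2-TZVP//B3LYP-D3(BJ)/def2-SVP in the gas phase proved 35.3 kcal/mol too high.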